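`CO/[CH:1]=[CH:9]/[CH:7]=[CH2:6].COC[CH:5]=[S:4]`

When the group on C5 changes from methoxymethyl to cyclopropyl, what happens to the barrier of the ring closure? The methoxymethyl member is drawn as `CO/[CH:1]=[CH:9]/[CH:7]=[CH2:6].COC[CH:5]=[S:4]>>COC[C@@H:5]1[C@@H:1](OC)[CH:9]=[CH:7][CH2:6][S:4]1`. The cyclopropyl member uses the same diene, `CO/[CH:1]=[CH:9]/[CH:7]=[CH2:6]`, and has `C1CC1[CH:5]=[S:4]` as its other reactant. In both, C1-C5 and C6-S4 form and a ring of six atoms closes. C5-S4, C1-C9 and C6-C7 drop to single bonds, and C9-C7 rises to a double bond. C1 carries the methoxy group of the diene, and C6 is its methylene end.

The varied group stands directly on C5, an atom that gains a bond. S4 is bonded to C5, which puts the group next to the atom that gains the other new bond. How high is the barrier in each member? Does the distance in C1-C5 respond at the transition state? Does the distance in C6-S4 respond? What charge sits on C5 itself, and where does each reaction end?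

What follows is electronic energy at ωB97M-V/def2-TZVP on geometries from B3LYP-D3(BJ)/def2-SVP in the gas phase, with each barrier counted from the separated molecules, wherever nothing else is named. In the calculation, from the methoxymethyl member to the cyclopropyl member the barrier in electronic energy above the separated molecules at ωB97M-V/def2-TZVP//B3LYP-D3(BJ)/def2-SVP in the gas phase goes up by 2.6 kcal/mol, from 9.9 kcal/mol to 12.5 kcal/mol.

Now the two transition states, for which the bond orders are of Wiberg's kind, in the IAO basis and the charges are IAO charges, at B3LYP-D3(BJ)/def2-SVP. On the position along the path, the transition state is early in both members. Start with C1-C5, the new bond on the carbon that carries the group: the two members are about the same in the C1-C5 distance, the charge on C1, the charge on C6 and the charge on S4, all at the transition state. Then comes C6-S4, the new bond on the sulfur atom, where C6-S4 at the transition state of the methoxymethyl member, 2.37 Å, is longer than that bond at the transition state of the cyclopropyl member, 2.33 Å. The carbon that carries the group has a charge of its own to compare: the charge on C5 at the transition state of the cyclopropyl member, -0.26 e, is more positive than that at the transition state of the methoxymethyl member, -0.29 e.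

Where does each step end, once the ring has closed? For the two products, the reaction energy in electronic energy between the separate, relaxed molecules of the two sides at ωB97M-V/def2-TZVP//B3LYP-D3(BJ)/def2-SVP in the gas phase for the cyclopropyl member, -35.0 kcal/mol, is higher than that for the methoxymethyl member, -39.4 kcal/mol. For the method that supplied the geometries, the barrier in electronic energy above the separated molecules at B3LYP-D3(BJ)/def2-SVP in the gas phase for the methoxymethyl member, 3.1 kcal/mol, is lower than that for the cyclopropyl member, 6.7 kcal/mol.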